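The groups on and next to the reacting atoms can be read straight from the drawing: `CC[C:4](CC)([CH2:9]C(=O)C(F)(F)F)[Se@:5](C)=[O:1]>>CC[C:4](CC)=[CH:9]C(=O)C(F)(F)F.C[Se:5][OH:1]`. On the left stands `CC[C:4](CC)([CH2:9]C(=O)C(F)(F)F)[Se@:5](C)=[O:1]`, in which C4 bears two ethyl groups, C9 and Se5. Se5 carries a methyl group as well as O1, and its configuration is drawn as defined. C9 is a methylene carbon with H9 as one of its two hydrogens, and its remaining bond runs to a ketone carbonyl whose other substituent is a trifluoromethyl group. As drawn, from left to right, this step is a selenoxide syn elimination.

Three carbons bearing hydrogen stand next to C4: C9 and one methylene carbon in each ethyl group. The hydrogen drawn as moving, H9, comes from C9, the one attached to the carbonyl. H9 passes from C9 to O1: the H9-C9 bond breaks and the H9-O1 bond forms. The C4-Se5 bond breaks as well, and C9-C4 rises to a double bond. The selenium-oxygen bond is drawn double on the left and single on the right.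

The right side holds two molecules. The first, `CC[C:4](=[CH:9]C(=O)C(F)(F)F)CC`, is a trifluoromethyl ketone in which the carbonyl carbon is bonded directly to the alkene carbon C9, and C4 has only carbon neighbours. The second, `C[Se:5][OH:1]`, contains Se5, O1 and H9 in a single chain, with the methyl group on Se5 at one end and the former H9 on O1 at the other.

All barriers rest on electronic energies from B3LYP-D3(BJ)/def2-SVP; barriers are heights above the reactant at its lowest located minimum; nothing was optimised in a solvent model: the gas-phase geometries are kept, and the energy in such a model is computed on them as they are. This step's barrier is 8.8 kcal/mol in the gas phase and 8.9 kcal/mol in a conductor-like polarizable continuum model of acetonitrile, a shift of +0.1 kcal/mol with the change of medium. In the class as counted, 134 steps, the same change of medium shifts the barrier by +2.1 kcal/mol in the median, and by +0.8 kcal/mol to +3.0 kcal/mol in eight of ten; this step, itself counted, lies below that span. Where a further step of this class comes in, the class's rule gives that step's barrier in the conductor-like model of acetonitrile as the one in the gas phase plus 2.1 kcal/mol; the margin on that is 1.3 kcal/mol, the span's greatest distance from the median; no error of a continuum model is in that margin, only the spread of the shift; at 1.3 kcal/mol the margin is over half of the median's 2.1 kcal/mol: the rule says which way the barrier shifts rather than how far. Worked through for this step, 8.8 kcal/mol plus 2.1 kcal/mol equals 10.9 kcal/mol; the calculation in the conductor-like model of acetonitrile gives 8.9 kcal/mol; the two lie 2.0 kcal/mol apart, outside the margin; the barrier in the gas phase, left as it is, lies 0.1 kcal/mol from the value computed in the conductor-like model of acetonitrile: nearer than the rule's estimate.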